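`COc1ccc([N+:9]([CH-:8][CH:1]=[CH2:5])=[CH2:6])cc1`

Read as drawn, the reactant places three groups on or next to its reacting atoms. The nitrogen N9 carries an aryl ring with a methoxy group para to the nitrogen, and it is doubly bonded to the methylene end C6. N9 bears the formal positive charge, and its third neighbour, C8, bears the formal negative charge. C8 in turn carries a vinyl group made of C1 and C5, and C5 is a second methylene end. The reaction as drawn is `COc1ccc([N+:9]([CH-:8][CH:1]=[CH2:5])=[CH2:6])cc1>>COc1ccc([N:9]2[CH:8]=[CH:1][CH2:5][CH2:6]2)cc1`. As drawn, from left to right, this step is a 1,5-electrocyclisation of a C-vinyl azomethine ylide. One new bond, C6-C5, forms. In the same step C8-C1 rises to a double bond, while N9-C6 and C1-C5 each drop to a single bond. The product is a five-membered ring with the aryl group on its nitrogen.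

How high is the barrier to this step? And what does that phrase mean, given that one saddle point can be counted from different starting points, at several levels of theory and in several media? Energies are given in electronic energy at ωB97M-V/def2-TZVP//B3LYP-D3(BJ)/def2-SVP in the gas phase, unless something else is named, and a barrier is counted from the reactant at its lowest located minimum. The step has a barrier in electronic energy above the reactant at its lowest located minimum at ωB97M-V/def2-TZVP//B3LYP-D3(BJ)/def2-SVP in the gas phase that comes to 7.7 kcal/mol.

From where is that count taken? The left side of the reaction holds one molecule, and two partners play no part here. Does another choice of zero change the number? The same saddle point has a barrier in electronic energy above the minimum at the reactant end of the path at ωB97M-V/def2-TZVP//B3LYP-D3(BJ)/def2-SVP in the gas phase that comes to 8.4 kcal/mol.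

What do other levels of theory give on the same structures? Keeping the structures of the saddle point and of the minima on both sides as B3LYP-D3(BJ)/def2-SVP gave them, the barrier in electronic energy above the reactant at its lowest located minimum in the gas phase is 9.4 kcal/mol at B3LYP-D3(BJ)/def2-SVP, 9.0 kcal/mol at B3LYP-D3(BJ)/6-31G(d), 8.3 kcal/mol at M06-2X/6-31G(d), 9.3 kcal/mol at M06-2X/def2-TZVP and 7.7 kcal/mol at ωB97M-V/def2-TZVP. Three comparisons come next. In the first comparison, set against B3LYP-D3(BJ)/def2-SVP, B3LYP-D3(BJ)/6-31G(d)//B3LYP-D3(BJ)/def2-SVP moves the barrier, counted from the reactant at its lowest located minimum, by 0.4 kcal/mol, which counts as about the same, both in electronic energy in the gas phase. In the second, set against B3LYP-D3(BJ)/def2-SVP, M06-2X/6-31G(d)//B3LYP-D3(BJ)/def2-SVP lowers the barrier, counted from the reactant at its lowest located minimum, by 1.1 kcal/mol, both in electronic energy in the gas phase. In the third, set against B3LYP-D3(BJ)/def2-SVP, M06-2X/def2-TZVP//B3LYP-D3(BJ)/def2-SVP moves the barrier, counted from the reactant at its lowest located minimum, by 0.1 kcal/mol, which counts as about the same, both in electronic energy in the gas phase.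

What does a change of medium do to the barrier? Going from the gas phase to a conductor-like polarizable continuum model of acetonitrile at B3LYP-D3(BJ)/def2-SVP, in electronic energy, moves the barrier, counted from the reactant at its lowest located minimum, by 0.2 kcal/mol, which counts as about the same. With the second model, going from the gas phase to the SMD (solvation model based on density) continuum model of acetonitrile at B3LYP-D3(BJ)/def2-SVP, in electronic energy, moves the barrier, counted from the reactant at its lowest located minimum, by 0.8 kcal/mol, which counts as about the same. Going from the gas phase to a conductor-like polarizable continuum model of toluene at B3LYP-D3(BJ)/def2-SVP, in electronic energy, moves the barrier, counted from the reactant at its lowest located minimum, by 0.1 kcal/mol, which counts as about the same. With its second model, going from the gas phase to the SMD (solvation model based on density) continuum model of toluene at B3LYP-D3(BJ)/def2-SVP, in electronic energy, moves the barrier, counted from the reactant at its lowest located minimum, by 0.4 kcal/mol, which counts as about the same.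

Where does the step lead? The step has a reaction energy of -45.7 kcal/mol in electronic energy between the minima at the two ends of the path at ωB97M-V/def2-TZVP//B3LYP-D3(BJ)/def2-SVP in the gas phase. The same path has a reaction energy of -40.4 kcal/mol in electronic energy between the minima at the two ends of the path at B3LYP-D3(BJ)/def2-SVP in the gas phase.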